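`[cH:7]1[cH:9][cH:8][n:1][n:2][cH:11]1.CC(=O)O[CH:3]=[CH2:4]>>CC(=O)O[C@H:3]1[C@@H:11]2[CH:7]=[CH:9][C@@H:8]([N:1]=[N:2]2)[CH2:4]1`

`[cH:7]1[cH:9][cH:8][n:1][n:2][cH:11]1.c1ccc(C[CH:3]=[CH2:4])cc1>>c1ccc(C[C@@H:3]2[C@H:11]3[CH:7]=[CH:9][C@H:8]([N:1]=[N:2]3)[CH2:4]2)cc1`

As drawn, from left to right, either reaction is a Diels-Alder reaction of an azine with an alkene or allene.

The acetoxy member and the benzyl member start from the same ring, pyridazine: six atoms running C7, C9, C8, N1, N2, C11, with the two nitrogens side by side. C8 is bonded to N1, C11 is bonded to N2, and these two carbons face each other across the ring. Each member brings an alkene to that ring: a methylene end, C4, double-bonded to C3, which carries one hydrogen and the group.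

The bond work is the same in both reactions. Two bonds form, C8-C4 and C11-C3. Inside the ring, N1-N2 rises to a double bond and C7-C9 rises to a double bond. C8-N1, N2-C11, C9-C8 and C7-C11 each drop to a single bond. On the alkene, C4-C3 drops to a single bond.

The one change between the reactions sits on C3, an atom that gains a bond. In the acetoxy member, C3 is bonded to the oxygen of an acetate, so this partner is vinyl acetate. In the benzyl member, C3 is bonded to a methylene group that carries a phenyl ring, so this partner is allylbenzene.

Each product is a bicycle with C8 and C11 as bridgeheads. Three two-atom bridges join them: C7-C9, N1-N2 and C4-C3. The group stays on C3, right beside bridgehead C11.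

A barrier means, for both members, the height above the separated molecules; every barrier below is an electronic energy in the gas phase; no lower barrier is named where the two lie within 1.0 kcal/mol; the geometries come from B3LYP-D3(BJ)/def2-SVP for both levels.

The acetoxy member comes to a barrier of 26.3 kcal/mol at M06-2X/def2-TZVP, the benzyl member to one of 24.4 kcal/mol; the gap is 1.9 kcal/mol, and the lower barrier is the benzyl member's.

At ωB97M-V/def2-TZVP, the acetoxy member has a barrier of 26.5 kcal/mol and the benzyl member one of 24.6 kcal/mol; between the two lies a gap of 1.9 kcal/mol, the benzyl member being the lower.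

The change from M06-2X/def2-TZVP to ωB97M-V/def2-TZVP moves the acetoxy member's barrier by +0.2 kcal/mol and the benzyl member's by +0.2 kcal/mol; the gap, the benzyl member's barrier less the acetoxy member's, stays at -1.9 kcal/mol: unchanged to the tenth.

With 319 pairs of 277 reactions of this class counted, a gap moves by 0.2 kcal/mol in the median where a barrier moves by 0.4 kcal/mol (sizes alone), and by 0.5 kcal/mol or less in eight pairs of ten; taken over the 208 pairs whose gap is called at M06-2X/def2-TZVP: the same order at ωB97M-V/def2-TZVP in 192, the other order in none, too close to call in 16; this pair is among those counted.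

Turning to a further pair of the class, the gap at ωB97M-V/def2-TZVP is estimated as the gap at M06-2X/def2-TZVP, plus or minus 0.5 kcal/mol in eight cases of ten; against a gap's 0.2 kcal/mol, a barrier's own median move is 0.4 kcal/mol: twice as much or more; what is counted is what the change of level does to a pair's gap, not the error of either level.

Here the gap moves by 0.0 kcal/mol, which is within the allowance of 0.5 kcal/mol; the order of the two holds, with the benzyl member the lower at M06-2X/def2-TZVP as at ωB97M-V/def2-TZVP.

How often such an estimate holds was counted on some computed cases of the class; for further cases it may hold less often.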